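`C=[C:8]([O:7]C)/[C:4](N)=[C:6](\C)O`

Reading the drawing, with the groups on and next to the reacting atoms in view: C4 carries an amino group, C6 a methyl group and a hydroxyl group, and C8 a methylene end and a methoxy group bonded through O7, in `C=[C:8]([O:7]C)/[C:4](N)=[C:6](\C)O>>C=[C:8]=[C:4](N)[C@@:6](C)(O)[O:7]C`.

The class of this step gathers steps that start from one molecule, drawn from two public data sets and recomputed alike, in each of which, as here, a carbon-oxygen bond forms, a carbon-oxygen bond breaks, a carbon-carbon single bond becomes a double bond and a carbon-carbon double bond becomes a single bond. For the class it counts which bonds change and which of them share an atom, nothing else in the molecule; no member has more than 10 non-hydrogen atoms.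

The reactant is a neutral open chain of four carbons, running from the methylene carbon through C8 and C4 to C6, with a double bond at each end and the single bond C8-C4 in the middle. Neither C4 nor C6 bears a hydrogen. O7 links C8 to its methyl group. The methoxy group shifts from C8 to C6, the two atoms flanking C4. C8-O7 breaks and C6-O7 forms in the same step, while C4-C6 drops to a single bond and C8-C4 rises to a double bond. At the saddle point, C8, C4, C6 and O7 make a ring of four atoms. The product is an allene, with C8 now bearing two double bonds and no other substituent. C6 is a saturated centre bearing the methyl, hydroxyl and methoxy groups and C4, four different substituents, drawn with one defined configuration.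

The geometries come from B3LYP-D3(BJ)/def2-SVP; the barriers, electronic energies in the gas phase, count from the minimum at the reactant end of the path. This step's barrier reads 68.9 kcal/mol at B3LYP/def2-SVP and 69.2 kcal/mol at B3LYP-D3(BJ)/def2-SVP, a move by +0.3 kcal/mol. Among the 302 steps of its class computed alike the median move is -0.4 kcal/mol; between -1.1 kcal/mol and +0.2 kcal/mol lie eight of ten: this step lies over the upper end of that span. A small median move, -0.4 kcal/mol: the allowance is what to mind; for a next step of this class computed alike, add the class's median to its barrier at B3LYP/def2-SVP and allow 0.7 kcal/mol either way for the barrier at B3LYP-D3(BJ)/def2-SVP: of the steps counted, eight of ten or more bear that out. This step's own barriers, 68.9 kcal/mol at B3LYP/def2-SVP and 69.2 kcal/mol at B3LYP-D3(BJ)/def2-SVP, differ by 0.3 kcal/mol; the sum with the median, 68.5 kcal/mol, is 0.7 kcal/mol off, within the allowance; on this step the median added makes the miss larger, not smaller; the allowance is the greater distance from the median to an end of the span, so a step past the end nearer the median may still lie within it. The 302 steps counted include this step.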